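`C[C:7](=[O:3])[O:8][CH2:5][CH2:2]c1ncco1>>C[C:7]([OH:3])=[O:8].c1coc([CH:2]=[CH2:5])n1`

`CC(C)O[CH2:2][CH2:5][O:8][C:7](C)=[O:3]>>C[C:7]([OH:3])=[O:8].CC(C)O[CH:2]=[CH2:5]`

As drawn, from left to right, either reaction is an ester pyrolysis (syn elimination of an acid from a carboxylic or carbonic ester).

Same in both: an acetate ester of a two-carbon chain. The acetyl carbon C7 carries the carbonyl oxygen O3 and the ester oxygen O8, O8 is bonded to the methylene carbon C5, and C5 is bonded to C2, which carries H2. The bond changes are the same in both as well: H2-O3 forms, H2-C2 breaks, C5-O8 breaks. C2-C5 rises to a double bond. O8-C7 rises to a double bond, and C7-O3 drops to a single bond. The reacting atoms O3, C7, O8, C5, C2 and H2 form a ring of six atoms at the transition state. The one difference is the group on C2, directly on a reacting atom: C2 loses H2 and ends up in the new double bond. In the oxazol-2-yl member that group is a five-membered oxazole ring, joined to C2 through the ring carbon between its nitrogen and oxygen. In the isopropoxy member it is an isopropyl group bonded to C2 through an ether oxygen. Products: acetic acid in both, with the former H2 on O3, plus the alkene built from C2 and C5. That alkene is a vinyl oxazole for the oxazol-2-yl member and isopropyl vinyl ether for the isopropoxy member.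

Every barrier below is computed at B3LYP-D3(BJ)/def2-SVP in the gas phase; the two barriers have the same kind of zero: the reactant at its lowest located minimum; both kinds of energy are computed on one set of geometries, optimised at B3LYP-D3(BJ)/def2-SVP, with the harmonic frequencies from there; no lower barrier is named where the two lie within 1.0 kcal/mol; the zero-point-corrected energy is the electronic energy plus the zero-point energy of the harmonic vibrations.

The oxazol-2-yl member's barrier stands at 42.9 kcal/mol and the isopropoxy member's at 50.7 kcal/mol in electronic energy, a gap of 7.8 kcal/mol with the oxazol-2-yl member as the lower.

In the zero-point-corrected energy the barrier is 38.6 kcal/mol for the oxazol-2-yl member and 45.6 kcal/mol for the isopropoxy member, a gap of 7.0 kcal/mol with the oxazol-2-yl member as the lower.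

Between electronic energy and the zero-point-corrected energy the two barriers move by -4.3 kcal/mol (the oxazol-2-yl member) and -5.1 kcal/mol (the isopropoxy member): the gap (the isopropoxy member's barrier less the oxazol-2-yl member's) goes from +7.8 kcal/mol to +7.0 kcal/mol and so moves by 0.8 kcal/mol.

Taking the counted pairs of the class together, 157 pairs of 169 reactions, the median size of a barrier's move is 4.6 kcal/mol, that of a gap's move 0.2 kcal/mol; 0.4 kcal/mol or less is the move of eight gaps in ten; where the gap is called in electronic energy, in 105 pairs, the order holds in the zero-point-corrected energy in 102, turns in none and is too close to call in 3; this pair is one of those counted.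

If a further pair of this class is in question, the gap in the zero-point-corrected energy is usually found within 0.4 kcal/mol of the gap in electronic energy; a single barrier is another matter: its median move, 4.6 kcal/mol, is at least twice the gap's, 0.2 kcal/mol; these numbers leave aside how near the harmonic treatment comes to the truth.

The gap of this pair moves by 0.8 kcal/mol, which lies beyond the 0.4 kcal/mol that covers eight cases of ten; the order of the two holds, with the oxazol-2-yl member the lower in electronic energy as in the zero-point-corrected energy.

How often such an estimate holds was counted on some computed cases of the class; for further cases it may hold less often.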